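`CCC[C:3]1=[CH:5][CH:6]=[CH:7][S:2][C:1]1(C)C`

A: Two methyl groups sit on C1, the saturated ring carbon bonded to S2, and a propyl group sits on its neighbour C3. The ring has six atoms, five carbons and one sulfur. C5 and C6 link C3 to C7, and C7 closes the ring at S2. The reaction as drawn is `CCC[C:3]1=[CH:5][CH:6]=[CH:7][S:2][C:1]1(C)C>>CCC[C:3](/[CH:5]=[CH:6]\[CH:7]=[S:2])=[C:1](C)C`.

B: What happens to the bonds of that ring?

A: S2-C1 breaks. S2-C7, C1-C3 and C5-C6 each rise to a double bond, while C3-C5 and C6-C7 each drop to a single bond. As drawn, from left to right, this step is a six-electron ring opening of a 2H-thiopyran, in which the bond from sulfur to the saturated ring carbon breaks, to an open-chain thiocarbonyl compound with a cis middle double bond.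

B: What would one expect from the structures alone?

A: The forecaster reasoned that the electrons would move in a single loop. It expected no intermediate and one stage through one transition state.

B: And the height and the place of that transition state?

A: The forecaster reasoned that the methyl groups on the breaking carbon should lower the cost of breaking a bond to sulfur. It judged that the new thiocarbonyl group would be a weak double bond, so the opening should be uphill. It concluded that an uphill opening should have a late transition state.

B: Then let us walk the path. What are the terms?

A: Here the level is B3LYP-D3(BJ)/def2-SVP in the gas phase, energies are told in electronic energy and a barrier is measured from the minimum at the reactant end of the path, save where something else is named. Charges are IAO charges and bond orders are Wiberg bond orders in the IAO basis.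

B: The bond to watch is S2-C1. Where does it stand on the way up?

A: In the calculation, the point at 27% of the stretch of the path in which the bonds change has an electronic energy at B3LYP-D3(BJ)/def2-SVP in the gas phase of 15.8 kcal/mol above the minimum at the reactant end of the path, with 2.23 Å for S2-C1 (bond order 0.73).

B: Where does the transition state lie?

A: The transition state comes at 64% of the stretch of the path in which the bonds change. The blind forecast that the transition state would be late holds: judged by how far the bond change has come at the transition state, 74% (under 40% early, over 60% late), the transition state is late; the per cent of the stretch says where it lies on the way, which is another measure.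

B: How does the path look as a whole?

A: The blind forecast that the path would run in one stage holds: the path has a single stage.

B: How high is the barrier?

A: The calculation gives a 30.7 kcal/mol barrier at ωB97M-V/def2-TZVP//B3LYP-D3(BJ)/def2-SVP in the gas phase, in electronic energy, above the minimum at the reactant end of the path. The path itself has a 22.5 kcal/mol barrier at B3LYP-D3(BJ)/def2-SVP in the gas phase, in electronic energy, above the minimum at the reactant end of the path. The blind forecast of 28.0 kcal/mol for the barrier in electronic energy above the minimum at the reactant end of the path at B3LYP-D3(BJ)/def2-SVP in the gas phase turned out 5.5 kcal/mol too high.

B: Stay with S2-C1. Where does it stand at the close of the stretch in which the bonds change?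

A: The point at 100% of the stretch of the path in which the bonds change has an electronic energy at B3LYP-D3(BJ)/def2-SVP in the gas phase of 20.7 kcal/mol above the minimum at the reactant end of the path, with 3.00 Å for S2-C1 (bond order 0.08). At 100% of that stretch the path is not yet at its end: the energy there lies 2.5 kcal/mol above the minimum at the product end of the path. The step has an 18.2 kcal/mol reaction energy at B3LYP-D3(BJ)/def2-SVP in the gas phase, in electronic energy, between the minima at the two ends of the path.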